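Let us put on the board what the forecaster could see, and what stayed hidden. It had the reactant `[H]/N=[C:3]([O:7]N)/[CH:6]=[CH:9]\O` and the product `N=[C:3]=[CH:6][CH:9](O)[O:7]N`, the bonds that change, the method and the medium. It had no energy, no distance and no bond order from the calculation.

We read the drawing for ourselves. O7 carries an amino group and is bonded to C3, the carbon of the imine. C3 is joined to C6, and C6 is joined by a double bond to C9, which bears the hydroxyl group. In the product O7 stands on C9. So C9-O7 forms and C3-O7 breaks. C9-C6 drops to a single bond, and C3-C6 rises to a double bond. The reacting atoms C3, C6, C9 and O7 make a ring of four atoms at the saddle point.

Now the forecast. The forecaster reasoned that this is a shift of an oxygen substituent from one end of a three-carbon frame to the other, with no hydrogen transfer to assist it. It reasoned that a four-centre arrangement would leave both partial bonds long and with poor overlap, and that the orbital phasing would be unfavourable. The barrier was therefore expected to be high. The forecaster thought that the lone pairs on O7 could bridge the two ends and so take something off that height. It expected the amino group on O7 to make the oxygen easier to detach. The forecaster argued that the hydroxyl group would push electron density toward C9, so that the arriving oxygen would be less welcome there. It thought that the imine nitrogen could help to push the oxygen off C3. The two partial bonds were expected to be of comparable length, with the forming one the longer. The transition state was expected to be central.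

We turn to the optimised saddle point, beginning with its geometry. The bond to be made appears as C9-O7 measuring 1.93 Å at the transition state, on its way to C9-O7 measuring 1.42 Å at the product end of the path. On that distance, the blind forecast of 2.05 Å for C9-O7 at the transition state was 0.12 Å too long, which counts as a hit. The bond to be given up starts as C3-O7 measuring 1.40 Å at the reactant end of the path, and the saddle point has C3-O7 measuring 1.66 Å at the transition state. The forecast of 1.95 Å for C3-O7 was 0.29 Å too long.

How far has each bond come? A word on terms: by bond order is meant the Wiberg bond order in the IAO basis, by charge the IAO charge, at B3LYP-D3(BJ)/def2-SVP. We find a bond order of 0.40 for C9-O7 at the transition state and a bond order of 0.59 for C3-O7. Along the carbon frame the calculation shows a bond order of 1.16 for C9-C6 and a bond order of 1.41 for C3-C6. In terms of progress, C9-O7 has made 43% of its change in bond order, and C3-O7 has made 39% of its change in bond order. The motion across the top belongs to a single imaginary frequency of 501i cm-1. As for where the saddle point lies on the path, the blind forecast that the transition state would be central holds: the saddle point is central.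

What remains is the height. For the energies, barriers are counted from the minimum at the reactant end of the path; unless something else is named they are given in electronic energy, in the gas phase, at ωB97M-V/def2-TZVP//B3LYP-D3(BJ)/def2-SVP. Between the two minima there is a 13.3 kcal/mol reaction energy in electronic energy between the minima at the two ends of the path at ωB97M-V/def2-TZVP//B3LYP-D3(BJ)/def2-SVP in the gas phase. With the geometry kept and the functional varied, we get a barrier of 61.1 kcal/mol in electronic energy above the minimum at the reactant end of the path at B3LYP-D3(BJ)/def2-SVP in the gas phase. A second functional yields a barrier of 61.0 kcal/mol in electronic energy above the minimum at the reactant end of the path at M06-2X/def2-TZVP//B3LYP-D3(BJ)/def2-SVP in the gas phase. The third value on the board is a barrier of 58.2 kcal/mol in electronic energy above the minimum at the reactant end of the path at ωB97M-V/def2-TZVP//B3LYP-D3(BJ)/def2-SVP in the gas phase. Against this number, the blind forecast of 48.0 kcal/mol for the barrier in electronic energy above the minimum at the reactant end of the path at ωB97M-V/def2-TZVP//B3LYP-D3(BJ)/def2-SVP in the gas phase was 10.2 kcal/mol too low.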